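`C[CH2:7][CH2:6][NH:9][CH2:1]N`

Let us trace the ring on the board: C1, H1, C7, C6, N9 and back to C1, five atoms at the saddle point, and every bond that changes lies on it. We start from `C[CH2:7][CH2:6][NH:9][CH2:1]N`. The propyl chain hangs on N9 through C6, and C1 is the methylene carbon between the two nitrogens.

What has to happen? C1-H1 breaks and C7-H1 forms, so the hydrogen crosses the ring from one carbon to the other. In the same step C6-C7 breaks, and that frees the two outer carbons of the chain, with the hydrogen, as `CC`. What remains is `N[CH-:1][NH+:9]=[CH2:6]`. As drawn, C6-N9 rises to a double bond, N9 carries a formal positive charge and C1 a formal negative one. So a neutral chain gives a small hydrocarbon and a fragment with separated formal charges.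

Two questions stand open. How high is the saddle point for this step? And how much does that number move when we keep the structures and change the level? Before any energy goes on the board we fix our convention: what follows is electronic energy at B3LYP-D3(BJ)/def2-SVP in the gas phase wherever nothing else is named, with each barrier counted from the minimum at the reactant end of the path.

For the climb, the calculation gives a barrier in electronic energy above the minimum at the reactant end of the path at B3LYP-D3(BJ)/def2-SVP in the gas phase that comes to 79.8 kcal/mol. For the products, the same calculation gives a reaction energy of 42.6 kcal/mol in electronic energy between the minima at the two ends of the path at B3LYP-D3(BJ)/def2-SVP in the gas phase.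

Now we go on to the other two levels, taken as single points on the optimised structures. With the next level the calculation gives a barrier in electronic energy above the minimum at the reactant end of the path at M06-2X/def2-TZVP//B3LYP-D3(BJ)/def2-SVP in the gas phase that comes to 86.9 kcal/mol. In terms of the shift, set against B3LYP-D3(BJ)/def2-SVP, M06-2X/def2-TZVP//B3LYP-D3(BJ)/def2-SVP raises the barrier, counted from the minimum at the reactant end of the path, by 7.1 kcal/mol, both in electronic energy in the gas phase. For the products we then have a reaction energy of 47.1 kcal/mol in electronic energy between the minima at the two ends of the path at M06-2X/def2-TZVP//B3LYP-D3(BJ)/def2-SVP in the gas phase.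

With the remaining level the calculation gives a barrier in electronic energy above the minimum at the reactant end of the path at ωB97M-V/def2-TZVP//B3LYP-D3(BJ)/def2-SVP in the gas phase that comes to 87.4 kcal/mol. Here, set against B3LYP-D3(BJ)/def2-SVP, ωB97M-V/def2-TZVP//B3LYP-D3(BJ)/def2-SVP raises the barrier, counted from the minimum at the reactant end of the path, by 7.7 kcal/mol, both in electronic energy in the gas phase. For the products the calculation gives a reaction energy of 48.6 kcal/mol in electronic energy between the minima at the two ends of the path at ωB97M-V/def2-TZVP//B3LYP-D3(BJ)/def2-SVP in the gas phase.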